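`C[N:6]=[N+:7]=[N-:8].Fc1cc(F)cc([C:4]#[N:2])c1`

Two bonds have to be made: N6-C4 and N8-N2. No atom leaves in the drawing. N6-N7, N7-N8 and C4-N2 stand in the reactants and stay in the product, all three of them inside a ring. But a claim about bonds is worth little until the structures are on the table.

The step as drawn runs `C[N:6]=[N+:7]=[N-:8].Fc1cc(F)cc([C:4]#[N:2])c1>>C[n:6]1[n:7][n:8][n:2][c:4]1-c1cc(F)cc(F)c1`.

As drawn, from left to right, this step is a 1,3-dipolar cycloaddition of an organic azide to a cyano group.

Check the left-hand partner atom by atom. It is a chain of three nitrogen atoms: N6 carries the methyl group, N7 carries the formal positive charge, and N8, at the open end of the chain, carries the formal negative charge. Now the right-hand partner. C4 is triple-bonded to N2 and joined to a benzene ring that bears two fluorine atoms. The labels fix the pairing: the methyl-bearing N6 meets C4, and the open end N8 meets N2. In the product, N6 keeps its methyl group and C4 keeps its benzene ring. The atoms N6, N7, N8, N2 and C4 make up a new ring of five atoms, four of them nitrogen, and the formal charges of the azide are gone from the drawing. A drawing holds no distance and no energy, and those have to come from the calculation.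

Here the level is B3LYP-D3(BJ)/def2-SVP in the gas phase, energies are told in electronic energy and a barrier is measured from the complex of the two partners, save where something else is named. Bond orders are Wiberg bond orders in the IAO basis.

How far apart are N6 and C4, and N8 and N2, at a point near the start of the stretch? 3% of the way along the stretch of the path in which the bonds change, the electronic energy at B3LYP-D3(BJ)/def2-SVP in the gas phase lies 16.0 kcal/mol above the complex of the two partners; N6-C4 measures 2.34 Å (bond order 0.09), N8-N2 measures 2.49 Å (0.06).

Where on that stretch does the transition state lie? The transition state is reached at 41% of the stretch of the path in which the bonds change.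

How high does that saddle point stand? The calculation finds a barrier of 26.7 kcal/mol above the complex of the two partners, in electronic energy at B3LYP-D3(BJ)/def2-SVP in the gas phase, and beside it stands a barrier of 29.4 kcal/mol above the complex of the two partners, in electronic energy at ωB97M-V/def2-TZVP//B3LYP-D3(BJ)/def2-SVP in the gas phase. The path has a single stage.

How far have the two new bonds moved in bond order at the saddle point? At the transition state the two forming bonds stand, on average, at 30% of their change in bond order; under 40% counts as early and over 60% as late, so it is early; the per cent of the stretch measures something else, the place on the way.

Take N6-C4 and N8-N2 once again: what lengths and bond orders do they show at the next point along? 48% of the way along the stretch of the path in which the bonds change, the electronic energy at B3LYP-D3(BJ)/def2-SVP in the gas phase lies 25.9 kcal/mol above the complex of the two partners; N6-C4 measures 1.85 Å (bond order 0.52), N8-N2 measures 2.04 Å (0.45).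

At 48% of that stretch the path is not yet at its end: the energy there lies 52.4 kcal/mol above the minimum at the product end of the path. The step as a whole comes out with a reaction energy that comes to -26.5 kcal/mol between the minima at the two ends of the path, in electronic energy at B3LYP-D3(BJ)/def2-SVP in the gas phase.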